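`CO[C@@:11]12[CH:10]=[CH:7][C@@H:5]([O:8][C:2]1=O)[C:3](SC)=[CH:6]2>>CO[c:11]1[cH:10][cH:7][cH:5][c:3](SC)[cH:6]1.O=[C:2]=[O:8]`

`CO[C@@:11]12[CH:10]=[CH:7][C@@H:5]([O:8][C:2]1=O)[C:3](C(F)(F)F)=[CH:6]2>>CO[c:11]1[cH:10][cH:7][cH:5][c:3](C(F)(F)F)[cH:6]1.O=[C:2]=[O:8]`

Each of the two reactions drawn here, read from left to right, is a retro-Diels-Alder loss of carbon dioxide from the bicyclic adduct of a 2-pyrone and an alkyne.

Same in both: the bicyclic skeleton and everything that happens to it. C11 and C5 are the two bridgeheads, with three two-atom bridges between them. One bridge is C10 and C7, joined by a double bond. The second is C6 and C3, also joined by a double bond, with C6 on C11 and C3 on C5. The third is C2 and O8, with C2 on C11 and O8 on C5; C2 is a carbonyl carbon. C11 carries a methoxy group and C5 carries a hydrogen.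

In both the methylthio member and the trifluoromethyl member, C11-C2 breaks and C5-O8 breaks, and no new bond forms between separate atoms. C2 leaves with O8 and its carbonyl oxygen as carbon dioxide, and O8-C2 rises to a double bond. The carbons left behind, C11, C10, C7, C5, C3 and C6, make up the benzene ring of the other product.

The one change is the group on C3: bound through sulfur in the methylthio member, through carbon in the trifluoromethyl member. C3 holds neither breaking bond. It sits next to C5, which loses O8, and C6 links it to C11, which loses C2. In the benzene product, the methoxy group on C11 and the group on C3 have C6 between them.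

Electronic energy and the gas phase apply to every barrier here; a gap is called only where it is larger than 1.0 kcal/mol; both levels use one set of geometries, optimised at B3LYP-D3(BJ)/def2-SVP; the two barriers have the same kind of zero: the reactant at its lowest located minimum.

At B3LYP/def2-SVP, the methylthio member has a barrier of 14.7 kcal/mol and the trifluoromethyl member one of 12.8 kcal/mol, a gap of 1.9 kcal/mol with the trifluoromethyl member as the lower.

For the methylthio member the barrier at B3LYP-D3(BJ)/def2-SVP is 14.6 kcal/mol, for the trifluoromethyl member it is 12.6 kcal/mol; the trifluoromethyl member's is the lower by 2.0 kcal/mol.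

Going from B3LYP/def2-SVP to B3LYP-D3(BJ)/def2-SVP, the barrier of the methylthio member moves by -0.1 kcal/mol, that of the trifluoromethyl member by -0.2 kcal/mol: the gap (the trifluoromethyl member's barrier less the methylthio member's) goes from -1.9 kcal/mol to -2.0 kcal/mol and so moves by 0.1 kcal/mol.

Taking the counted pairs of the class together, 329 pairs of 247 reactions, a single barrier moves by a median of 0.3 kcal/mol, the gap of a pair by a median of 0.1 kcal/mol, signs left aside; eight of ten gaps stay within 0.3 kcal/mol; the order that is called at B3LYP/def2-SVP, in 126 pairs, stands at B3LYP-D3(BJ)/def2-SVP in 116, is turned round in none and is too close to call in 10; this pair is among those counted.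

With a further pair of the class in view, the estimate of the gap at B3LYP-D3(BJ)/def2-SVP is the gap at B3LYP/def2-SVP, to within 0.3 kcal/mol in eight cases of ten; a barrier by itself moves by 0.3 kcal/mol in the median, at least twice as far as a gap (0.1 kcal/mol); these numbers leave aside how near either level comes to the truth.

Worked on this pair: a move of 0.1 kcal/mol, within the allowance of 0.3 kcal/mol; and the order stands: the lower barrier is the trifluoromethyl member's at B3LYP/def2-SVP and at B3LYP-D3(BJ)/def2-SVP.

How often such an estimate holds was counted on some computed cases of the class; for further cases it may hold less often.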